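`C[O:3][C:4]#N.O[C:2](O)=[NH:5]`

Around C4 of methyl cyanate, `C[O:3][C:4]#N`, stand the methoxy oxygen O3, which bears the methyl group, and the nitrile nitrogen, joined to C4 by a triple bond. Around C2 of carbonimidic acid, `O[C:2](O)=[NH:5]`, stand two hydroxy groups and the imine nitrogen N5, joined to C2 by a double bond and bearing one hydrogen. Neither molecule has a formal charge or a ring. The reaction as drawn is `C[O:3][C:4]#N.O[C:2](O)=[NH:5]>>C[O:3][C:2](O)(O)[NH:5][C:4]#N`. In this step, as in every member of its class, a carbon-nitrogen bond forms, a carbon-oxygen bond forms, a carbon-oxygen bond breaks and a carbon-nitrogen double bond becomes a single bond; the members are steps that start from two molecules, all from a public data set and recomputed here. Of a structure only the changing bonds, and which of them have an atom in common, decide on membership; 10 non-hydrogen atoms is the largest member's size. The four reacting atoms come as two bonded pairs, O3 and C4 in the cyanate, C2 and N5 in the acid. N5 is the atom that reaches the nitrile carbon: C4-N5 is the new bond at C4, and O3-C4 breaks. O3 takes its methyl group across to C2, where O3-C2 forms, and C2-N5 drops to a single bond. At the saddle point C2, N5, C4 and O3 form a ring of four atoms. The product is one molecule, with the methoxy group now on C2 beside the two hydroxy groups and N5, and with a cyano group on N5 next to its hydrogen. Barriers from the separated molecules, in electronic energy, in the gas phase, on geometries optimised at B3LYP-D3(BJ)/def2-SVP. The barrier of this step: 47.7 kcal/mol at M06-2X/def2-TZVP; 44.1 kcal/mol at ωB97M-V/def2-TZVP; the move, -3.6 kcal/mol. The 70 steps of its class computed alike show -2.6 kcal/mol in the median for that change, eight of ten between -3.7 kcal/mol and -1.7 kcal/mol: this step lies inside that span. For a next step computed alike expect the barrier at ωB97M-V/def2-TZVP within 1.1 kcal/mol of its barrier at M06-2X/def2-TZVP plus the class's median: it held in eight of ten or more of these steps. Taken as it is, this step's barrier at M06-2X/def2-TZVP misses the one at ωB97M-V/def2-TZVP by 3.6 kcal/mol; once the median is added the distance is 1.0 kcal/mol (the sum: 45.1 kcal/mol): within the allowance. This step is itself among the 70 steps counted.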